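In `C[C:7](CC(F)(F)F)=[O+:4][BH3-:3]>>C[C@@H:7](CC(F)(F)F)[O:4][BH2:3]` the groups can be read off the drawing. C7 carries a methyl group and a methylene group, and that methylene carbon carries a trifluoromethyl group. The third neighbour of C7 is O4, joined to it by a double bond. O4 bears a formal positive charge and has B3 as its second neighbour. B3 bears a formal negative charge and three hydrogens, one of which is H3.

What is the molecule on the left? `[BH3-:3][O+:4]=[C:7](C)CC(F)(F)F` is a ketone with a borane unit on its oxygen. Its three fluorines all stand on the carbon two bonds away from C7.

And the molecule on the right? In `[BH2:3][O:4][C@@H:7](C)CC(F)(F)F`, C7 has four different neighbours: the former H3, O4, the methyl group and the methylene group. It is drawn as one stereoisomer. O4 now has C7 and B3 as neighbours, B3 keeps two hydrogens, and both atoms are drawn neutral.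

The step drawn here, read from left to right, is a hydride shift from boron to carbon in the Lewis adduct of a borane and a carbonyl compound.

Which bonds must change between the two drawings? One bond forms, H3-C7. One bond breaks, B3-H3. C7-O4 drops to a single bond. B3-O4 is drawn as a single bond on both sides.

Which parts stay as drawn? The methyl group on C7, the methylene group and its trifluoromethyl group keep their bonds on both sides of the arrow. The two remaining hydrogens on B3 stay on that atom.

Where does the moving hydrogen start and where does it end? H3 starts on B3 and ends on C7. These two atoms are the two neighbours of O4, and O4 is bonded to both of them at each end of the step.

What happens to the number of neighbours at the two atoms that exchange H3? C7 has three neighbours on the left and four on the right. B3 goes the other way, with four neighbours on the left, O4 and three hydrogens, and three on the right, O4 and two hydrogens.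

At B3LYP-D3(BJ)/def2-SVP in the gas phase: electronic energies, counted from the minimum at the reactant end of the path; a bond's progress is the share made of its change in Wiberg bond order between the path's two ends.

The barrier comes to 16.8 kcal/mol, the reaction energy to -34.9 kcal/mol.

The saddle point has H3-C7 at 2.16 Å (bond order 0.04) and B3-H3 at 1.23 Å (bond order 0.92).

There the two forming and breaking bonds have come 3% of their way on the mean; in its class, 180 steps computed alike, the median is 11% and eight of ten lie between 4% and 14%: this step lies at the lower edge of that span, within a point of its end.

Cut in two at their median reaction energy, -37.6 kcal/mol, these steps part so: the more downhill half has its saddle points at a median of 12%, the other half at 9%: 3 points apart, the more downhill half the further along, but step by step the tie is weak (a correlation of -0.23 between reaction energy and progress; short of -0.50): in this class the two halves do not part clearly; this step is of the less downhill half.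

Three classes computed alike, in the order of their median reaction energies, each with that median and with the median of how far the bonds have come at its saddle points: this step's own class, 180 steps: -37.6 kcal/mol, 11%; 170 steps of the kind a loss of carbon dioxide from a beta-lactone ([2+2] cycloreversion to an alkene): -14.9 kcal/mol, 59%; 76 steps of the kind an uncatalysed transfer of two hydrogens from an alcohol to an imine: +3.8 kcal/mol, 52%.

Eight of ten or more of the steps of this step's class keep within 7 points of its median; allow for as much on a next step of the class.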